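`C=C/[CH:4]=[CH:2]\[CH:6]=[CH:7]/[CH2:9]CO>>C=C[CH2:4]/[CH:2]=[CH:6]\[CH:7]=[CH:9]\CO`

`C=C/[CH:4]=[CH:2]\[CH:6]=[CH:7]/[CH2:9]c1ccoc1>>C=C[CH2:4]/[CH:2]=[CH:6]\[CH:7]=[CH:9]\c1ccoc1`

The two reactions shown share their class: either one, taken from left to right as drawn, is a [1,5]-sigmatropic hydrogen shift.

One change separates the two structures: the group on C9. The hydroxymethyl member carries a hydroxymethyl group there, with its hydroxyl on the carbon attached to C9. The 3-furyl member carries a 3-furyl group, a five-membered furan ring bound to C9 through a ring carbon that has no bond to the ring oxygen. The rest I can write once for both members. Left-hand side: an open-chain triene, running from a vinyl group through C4, C2, C6 and C7 to C9, with double bonds at C2-C4 and C7-C6. Here C9 is a saturated carbon bearing H9. Right-hand side: the isomer in which C4 is the saturated carbon bearing the former H9, between the vinyl group and C2. The H9-C4 bond is new on the right-hand side, and the H9-C9 bond is gone. C9-C7 rises to a double bond, and so does C6-C2. C7-C6 drops to a single bond, and so does C2-C4. The changed group sits directly on an atom whose bonds change, C9, on both sides: on the left on the carbon bearing H9, on the right on a doubly bonded carbon.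

One definition serves both members: right-hand side less left-hand side, taken between the reactant and the product, each at its lowest located minimum; which member has the lower, that is the more negative, reaction energy is said only for differences above 1.0 kcal/mol; the four numbers rest on the structures optimised at B3LYP-D3(BJ)/def2-SVP; only the level changes; the reaction energies stay electronic and in the gas phase.

At M06-2X/def2-TZVP the hydroxymethyl member shows a reaction energy of 5.4 kcal/mol, the 3-furyl member one of -0.3 kcal/mol; the difference comes to 5.7 kcal/mol, and the lower value belongs to the 3-furyl member.

Taken at ωB97M-V/def2-TZVP, the reaction energy is 4.4 kcal/mol in the hydroxymethyl member's case and -0.3 kcal/mol in the 3-furyl member's, so that the 3-furyl member lies 4.7 kcal/mol lower.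

Subtracting the hydroxymethyl member's reaction energy from the 3-furyl member's gives the energy of a formal exchange: the 3-furyl member's reaction forwards, the hydroxymethyl member's backwards.

Between M06-2X/def2-TZVP and ωB97M-V/def2-TZVP the shifts in reaction energy are -1.0 kcal/mol for the hydroxymethyl member, 0.0 kcal/mol for the 3-furyl member; the difference reads -5.7 kcal/mol at M06-2X/def2-TZVP and -4.7 kcal/mol at ωB97M-V/def2-TZVP and so changes by 1.0 kcal/mol.

The count for this class covers 243 pairs built from 139 reactions: signs aside, the median is 0.6 kcal/mol for a reaction energy's shift and 0.2 kcal/mol for a difference's change, and 0.6 kcal/mol bounds the change in eight pairs out of ten; a lower member is named at M06-2X/def2-TZVP in 125 pairs; at ωB97M-V/def2-TZVP that member stays lower in 118, gives way in none, and the call is too close in 7; this pair was itself counted for the class.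

Looking ahead to the next pair of this class, estimate the difference at ωB97M-V/def2-TZVP by the one at M06-2X/def2-TZVP; eight times out of ten the two lie within 0.6 kcal/mol; the lower member stays the lower in 118 of 125 pairs that can be ranked; a difference changes by 0.2 kcal/mol in the median, a reaction energy on its own shifts by 0.6 kcal/mol: at least twice as much; what is measured is the change of level, not the error of either level.

This pair's own difference changes by 1.0 kcal/mol between the two settings, outside the rule's 0.6 kcal/mol; and the 3-furyl member keeps the lower reaction energy from M06-2X/def2-TZVP to ωB97M-V/def2-TZVP.

How often such an estimate holds was counted on some computed cases of the class; for further cases it may hold less often.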